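`CC[S:8]([CH2:9][CH3:6])=[N:4]C(=O)COC(C)=O`

Sulfur S8 carries two ethyl groups and a double bond to nitrogen N4, and N4 in turn carries an acyl group, whose carbonyl carbon is bonded to a methylene group bearing the oxygen of an acetate ester. The reaction as drawn is `CC[S:8]([CH2:9][CH3:6])=[N:4]C(=O)COC(C)=O>>[CH2:6]=[CH2:9].CC[S:8][NH:4]C(=O)COC(C)=O`. As drawn, from left to right, this step is a syn elimination of a sulfilimine over five centres, the nitrogen taking the beta hydrogen, giving an alkene and a sulfenamide. One of the two ethyl groups on S8 takes part: C9 is its methylene carbon, bonded to S8, and C6 is its methyl carbon, which has H6 among its three hydrogens. In the reactant N4 has no hydrogen and two partners, S8 and the carbonyl carbon. On the product side stand two separate molecules. One is ethene, made up of C6 and C9 with two hydrogens on each. The other is the sulfenamide, an open chain in which S8 is bonded to one ethyl group and to N4, and N4 bears the former H6 and the acyl group. The H6-N4 bond is new on the product side, while the H6-C6 bond and the C9-S8 bond are gone. C6-C9 rises to a double bond. The bond between sulfur and nitrogen is drawn double in the reactant and single in the sulfenamide. No atom carries a formal charge in any of the three structures. Reaction energies are differences between the separate, relaxed molecules of the two sides; one set of geometries, optimised at B3LYP-D3(BJ)/def2-SVP, serves both levels; the energies are electronic, in the gas phase. From B3LYP-D3(BJ)/def2-SVP to ωB97M-V/def2-TZVP this step's reaction energy goes from 1.4 kcal/mol to 6.1 kcal/mol; that is a shift of +4.7 kcal/mol. For this class (95 counted steps), the median shift is +4.6 kcal/mol and eight of ten fall between +3.8 kcal/mol and +5.8 kcal/mol; this step, one of those counted, lies inside that span. With a further step of this class in hand, add 4.6 kcal/mol to its reaction energy at B3LYP-D3(BJ)/def2-SVP to estimate the one at ωB97M-V/def2-TZVP; 1.2 kcal/mol is the margin, as far as that span reaches from the median; such a margin covers the move from one level to the other and says nothing of the error left at the second. Worked on this step, 1.4 kcal/mol plus 4.6 kcal/mol makes 6.0 kcal/mol, where ωB97M-V/def2-TZVP gives 6.1 kcal/mol; the two values lie 0.1 kcal/mol apart, inside the margin; taken over unchanged, the value at B3LYP-D3(BJ)/def2-SVP would lie 4.7 kcal/mol from the one at ωB97M-V/def2-TZVP.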